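`CC/[CH:4]=[N+:8](/C)[CH2-:1].C/[CH:2]=[CH:3]\CC#N`

What does exchanging a single group on C4 do to the barrier of this ring closure, and to each of its two new bonds? The ethyl member is drawn as `CC/[CH:4]=[N+:8](/C)[CH2-:1].C/[CH:2]=[CH:3]\CC#N>>CC[C@H:4]1[N:8](C)[CH2:1][C@@H:3](CC#N)[C@H:2]1C`. Its dipole is `CC/[CH:4]=[N+:8](/C)[CH2-:1]`; the acetyl member carries the dipole `C/[N+:8]([CH2-:1])=[CH:4]/[C:6](C)=O` and meets the same alkene, `C/[CH:2]=[CH:3]\CC#N`, on which C2 bears a methyl group and C3 a cyanomethyl group.

In both members C4-C2 and C1-C3 form in the same step, C2-C3 and C4-N8 each drop to a single bond, and a ring of five atoms closes through C4, N8, C1, C3 and C2. The formal charges of the dipole are gone from the drawn product. The group that varies stands directly on C4, an atom that gains a bond, while C1, the other atom that gains a bond, is reached from C4 only through N8. Three questions are open. How high is the barrier in each member? Does C4-C2 alone answer to the exchange, or does C1-C3 answer as well? How evenly do the two bonds form in each case?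

The barrier comes first, and for the energies, what follows is electronic energy at ωB97M-V/def2-TZVP on geometries from B3LYP-D3(BJ)/def2-SVP in the gas phase, with each barrier counted from the separated molecules, wherever nothing else is named. Between the two members, the calculation finds that going from the acetyl member to the ethyl member lowers the barrier in electronic energy above the separated molecules at ωB97M-V/def2-TZVP//B3LYP-D3(BJ)/def2-SVP in the gas phase by 3.3 kcal/mol, from 3.9 kcal/mol to 0.6 kcal/mol. For comparison, the barrier in electronic energy above the separated molecules at B3LYP-D3(BJ)/def2-SVP in the gas phase for the acetyl member, -0.9 kcal/mol, is higher than that for the ethyl member, -3.6 kcal/mol.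

How long is C4-C2, the bond at the varied position, in each transition state? In the optimised structures, C4-C2 at the transition state of the acetyl member, 2.60 Å, is longer than that bond at the transition state of the ethyl member, 2.49 Å. And what of C1-C3, at the other end of the dipole? Here the computed geometries have it that C1-C3 at the transition state of the ethyl member, 2.51 Å, is longer than that bond at the transition state of the acetyl member, 2.16 Å.

Distances leave open how far each bond has come, and for that measure, bond orders are Wiberg bond orders in the IAO basis, at B3LYP-D3(BJ)/def2-SVP. Which of the two forming bonds is further along in each member? By this measure, C4-C2 and C1-C3 are about equally far along at the transition state of the ethyl member, while at the transition state of the acetyl member, C1-C3 is further along than C4-C2. On the evenness of the two bonds, the synchronicity at the transition state of the ethyl member, 0.99, is larger than that at the transition state of the acetyl member, 0.73. How far has the pair come on average? The mean share of their change in bond order that the two forming bonds have made at the transition state of the ethyl member, 23%, is smaller than that at the transition state of the acetyl member, 31%, and the transition state is early in both members.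

Where does each step end? Between the two sides of the reaction, the reaction energy in electronic energy between the separate, relaxed molecules of the two sides at ωB97M-V/def2-TZVP//B3LYP-D3(BJ)/def2-SVP in the gas phase for the ethyl member, -71.8 kcal/mol, is lower than that for the acetyl member, -57.1 kcal/mol.

Does the barrier go along with the C4-C2 distance at the transition state?

In this pair the lower barrier in electronic energy above the separated molecules at ωB97M-V/def2-TZVP//B3LYP-D3(BJ)/def2-SVP in the gas phase goes with the shorter C4-C2 distance at the transition state.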